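What has to be made and broken in `FC(F)[C@@H:3]1[CH:7]=[N:6][CH2:2]1>>FC(F)/[CH:3]=[CH:7]\[N:6]=[CH2:2]`? I read the labels one by one. C3-C2 breaks. C3-C7 rises to a double bond. N6-C2 rises to a double bond. C7-N6 drops to a single bond. That is the whole list: four bonds change, one of them is lost, and no atom finds a new partner. The ring as drawn has four atoms: C3, C7, N6 and C2. C3 carries the difluoromethyl group and one hydrogen, and it keeps both. The product is an open chain. It runs from the difluoromethyl group through C3, then C7, then N6, to a methylene end at C2. Its two double bonds stand on either side of C7-N6.

The step drawn here, read from left to right, is a four-electron ring opening of a 1-azetine.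

Now the structures behind the energies. The saddle point and the minima on both sides were optimised at B3LYP-D3(BJ)/def2-SVP, in the gas phase. I fix those structures and leave them alone. Every other level I meet here is a single point on them. The open questions are plain. How high is the barrier at each level? How far apart do the levels put it? And where does the reaction energy land at each of them?

I need a zero before I count anything. Barriers are counted from the reactant at its lowest located minimum; unless something else is named they are given in electronic energy, in the gas phase, at B3LYP-D3(BJ)/def2-SVP.

I take the shifts before the barriers themselves. Each one starts from the geometry's own level. I begin with another functional on the same basis set.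

In electronic energy in the gas phase, the change from B3LYP-D3(BJ)/def2-SVP to ωB97X-D/def2-SVP//B3LYP-D3(BJ)/def2-SVP raises the barrier, counted from the reactant at its lowest located minimum, by 5.3 kcal/mol. Next I keep that functional and change its basis set. In electronic energy in the gas phase, the change from B3LYP-D3(BJ)/def2-SVP to ωB97X-D/6-311+G(d,p)//B3LYP-D3(BJ)/def2-SVP raises the barrier, counted from the reactant at its lowest located minimum, by 3.2 kcal/mol. Then I take a different functional with a third basis set. In electronic energy in the gas phase, the change from B3LYP-D3(BJ)/def2-SVP to ωB97M-V/def2-TZVP//B3LYP-D3(BJ)/def2-SVP raises the barrier, counted from the reactant at its lowest located minimum, by 2.0 kcal/mol.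

Those are the differences. Now I want the barriers, in the same order of levels. The geometry's own level comes at the head of the row, with a 34.7 kcal/mol barrier in electronic energy above the reactant at its lowest located minimum at B3LYP-D3(BJ)/def2-SVP in the gas phase. The saddle point then carries a 40.0 kcal/mol barrier in electronic energy above the reactant at its lowest located minimum at ωB97X-D/def2-SVP//B3LYP-D3(BJ)/def2-SVP in the gas phase. With the change of basis set, the calculation arrives at a 37.9 kcal/mol barrier in electronic energy above the reactant at its lowest located minimum at ωB97X-D/6-311+G(d,p)//B3LYP-D3(BJ)/def2-SVP in the gas phase. The remaining single point stands at a 36.7 kcal/mol barrier in electronic energy above the reactant at its lowest located minimum at ωB97M-V/def2-TZVP//B3LYP-D3(BJ)/def2-SVP in the gas phase.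

Now the product side, the open chain set against the ring, in the same order of levels. I start again from the geometry's own level, which has a reaction energy of -8.3 kcal/mol in electronic energy between the separate, relaxed molecules of the two sides at B3LYP-D3(BJ)/def2-SVP in the gas phase. The next single point has a reaction energy of -2.4 kcal/mol in electronic energy between the separate, relaxed molecules of the two sides at ωB97X-D/def2-SVP//B3LYP-D3(BJ)/def2-SVP in the gas phase. After the change of basis set comes a reaction energy of -3.8 kcal/mol in electronic energy between the separate, relaxed molecules of the two sides at ωB97X-D/6-311+G(d,p)//B3LYP-D3(BJ)/def2-SVP in the gas phase. The row closes with a reaction energy of -3.9 kcal/mol in electronic energy between the separate, relaxed molecules of the two sides at ωB97M-V/def2-TZVP//B3LYP-D3(BJ)/def2-SVP in the gas phase.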